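What is the barrier of the step `Clc1ccc([CH:1]=[N+:7]=[N-:2])cc1.c1cc(C[C:6]#[CH:9])co1>>Clc1ccc([C@H:1]2[N:7]=[N:2][C:6](Cc3ccoc3)=[CH:9]2)cc1`, and how does its value depend on the way it is counted?

C1 carries a hydrogen and a para-chlorophenyl ring, and it is doubly bonded to N7, which is joined to the terminal nitrogen N2. C9 is the terminal alkyne carbon with its hydrogen. C6 carries a methylene group that leads to a furan ring. The new bonds C1-C9 and N2-C6 close a five-membered ring of C1, N7, N2, C6 and C9, and C1-N7 drops to a single bond and C6-C9 to a double bond.

As drawn, from left to right, this step is a 1,3-dipolar cycloaddition of a diazo compound to an alkyne.

The forecaster reasoned that the para-chlorophenyl group delocalizes the dipole and lowers its energy. That group should make the barrier somewhat higher than for an unsubstituted diazoalkane adding to a bare alkyne. The weak inductive pull of the chlorine should temper the nucleophilicity of the dipole a little further. The forecaster judged the alkyl-substituted terminal alkyne an average dipolarophile. The forecaster argued that turning two pi bonds into two sigma bonds and forming a ring should be strongly exothermic. Losing the conjugation of the aryl group with the former diazo carbon should keep the energy released below that of the simplest parent case.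

Now to the calculation. Unless something else is named, an energy here is an electronic energy at ωB97M-V/def2-TZVP on geometries from B3LYP-D3(BJ)/def2-SVP in the gas phase and a barrier is counted from the separated molecules. The saddle point stands at a barrier of 16.2 kcal/mol above the separated molecules, in electronic energy at ωB97M-V/def2-TZVP//B3LYP-D3(BJ)/def2-SVP in the gas phase. As to this height, the blind forecast of 17.0 kcal/mol for the barrier in electronic energy above the separated molecules at ωB97M-V/def2-TZVP//B3LYP-D3(BJ)/def2-SVP in the gas phase was 0.8 kcal/mol too high, which counts as a hit.

The answer depends first on the kind of energy. Next comes a barrier of 16.9 kcal/mol above the separated molecules, in electronic energy with zero-point energy at ωB97M-V/def2-TZVP//B3LYP-D3(BJ)/def2-SVP in the gas phase. Beyond that stands a barrier of 16.7 kcal/mol above the separated molecules, in enthalpy at ωB97M-V/def2-TZVP//B3LYP-D3(BJ)/def2-SVP in the gas phase.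

The free energy of activation is the difference in Gibbs free energy between the saddle point and the starting state, at a given temperature and standard state.

The first such figure is a barrier of 28.9 kcal/mol above the separated molecules, in free energy (harmonic, 1 atm) at ωB97M-V/def2-TZVP//B3LYP-D3(BJ)/def2-SVP in the gas phase. The treatment of the low modes brings a barrier of 30.6 kcal/mol above the separated molecules, in free energy (low modes after Grimme, 1 atm) at ωB97M-V/def2-TZVP//B3LYP-D3(BJ)/def2-SVP in the gas phase. The other standard state brings a barrier of 27.1 kcal/mol above the separated molecules, in free energy (harmonic, 1 M) at ωB97M-V/def2-TZVP//B3LYP-D3(BJ)/def2-SVP in the gas phase. With both choices made, the answer is a barrier of 28.7 kcal/mol above the separated molecules, in free energy (low modes after Grimme, 1 M) at ωB97M-V/def2-TZVP//B3LYP-D3(BJ)/def2-SVP in the gas phase.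

The answer depends next on the starting point of the count. The two partners also have a complex, and the count can begin there. From this zero the calculation finds a barrier of 22.5 kcal/mol above the complex of the two partners, in electronic energy at ωB97M-V/def2-TZVP//B3LYP-D3(BJ)/def2-SVP in the gas phase. The same zero yields a barrier of 23.6 kcal/mol above the complex of the two partners, in free energy (low modes after Grimme, 1 M) at ωB97M-V/def2-TZVP//B3LYP-D3(BJ)/def2-SVP in the gas phase.

The gap between the two zeros can also be stated on its own. Counted from the complex of the two partners the barrier in electronic energy at B3LYP-D3(BJ)/def2-SVP in the gas phase is 8.0 kcal/mol higher than counted from the separated molecules. The depth of the complex is no sharp number here: in a double-zeta basis close partners borrow each other's basis functions, and that lowers both the complex and the transition state by a few kcal/mol against the separated molecules.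

The step leads on to the product. The path shows a -42.9 kcal/mol reaction energy between the minima at the two ends of the path, in electronic energy at B3LYP-D3(BJ)/def2-SVP in the gas phase. It also shows a -48.7 kcal/mol reaction energy between the minima at the two ends of the path, in electronic energy at ωB97M-V/def2-TZVP//B3LYP-D3(BJ)/def2-SVP in the gas phase. The step has a -54.7 kcal/mol reaction energy between the separate, relaxed molecules of the two sides, in electronic energy at ωB97M-V/def2-TZVP//B3LYP-D3(BJ)/def2-SVP in the gas phase. The blind forecast of -48.0 kcal/mol for the reaction energy in electronic energy between the separate, relaxed molecules of the two sides at ωB97M-V/def2-TZVP//B3LYP-D3(BJ)/def2-SVP in the gas phase was 6.7 kcal/mol too high.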